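`C[C@H:5]1[CH:6]=[C:3](c2ccccn2)[O:9]1`

C5 carries a methyl group and one hydrogen, and C3 carries a pyridine ring, joined through the ring carbon beside the nitrogen; C6, between them in the chain of atoms, carries one hydrogen. The reaction as drawn is `C[C@H:5]1[CH:6]=[C:3](c2ccccn2)[O:9]1>>C/[CH:5]=[CH:6]/[C:3](c1ccccn1)=[O:9]`. The step drawn here, read from left to right, is a four-electron ring opening of a 2H-oxete.

The molecule on the left, `C[C@H:5]1[CH:6]=[C:3](c2ccccn2)[O:9]1`, has a four-membered ring of one oxygen and three carbons. Going round that ring, O9 is bonded to C3 and to C5, C3 is double-bonded to C6, and C6 is bonded to C5, which closes the circuit. C5 is the one saturated carbon of the ring, and it is a stereocentre as drawn, with the methyl group, its hydrogen, O9 and C6 as its four neighbours. C3 is an alkene carbon that holds O9 and the pyridine ring. The ring oxygen therefore links an alkene carbon at one side to a saturated carbon at the other. The pyridine nitrogen is bonded to none of the labelled atoms.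

Four bonds change, all of them in the four-membered ring. O9-C5 breaks, and the ring opens. O9-C3 rises to a double bond. C3-C6 drops to a single bond. C6-C5 rises to a double bond. What is new in `C/[CH:5]=[CH:6]/[C:3](=[O:9])c1ccccn1` is an open chain with a ketone at C3, which keeps the pyridine ring, and a trans double bond that carries the methyl group on C5. The stereocentre at C5 is gone.

Geometries from B3LYP-D3(BJ)/def2-SVP; on them electronic energies in the gas phase, barriers from the reactant at its lowest located minimum. 23.2 kcal/mol at B3LYP/def2-SVP, 22.8 kcal/mol at B3LYP-D3(BJ)/def2-SVP: this step's barrier moves by -0.4 kcal/mol between the two. Among the 206 steps of its class computed alike the median move is -0.5 kcal/mol; between -0.9 kcal/mol and 0.0 kcal/mol lie eight of ten: this step lies inside that span. The class's median move, -0.5 kcal/mol, is small: what counts on a next step of this class computed alike is the allowance: the barrier at B3LYP/def2-SVP with the median added came within 0.5 kcal/mol of the barrier at B3LYP-D3(BJ)/def2-SVP in eight of ten or more of these steps. Tried on this step: 22.7 kcal/mol expected, 22.8 kcal/mol found at B3LYP-D3(BJ)/def2-SVP: off by 0.1 kcal/mol, inside the allowance.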